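`CC(C)(C)[C:3]1=[CH:9][C@@H:8]2[O:7][C:2](=O)[C@@:6]1(Cl)[CH:11]=[CH:5]2>>O=[C:2]=[O:7].CC(C)(C)[c:3]1[c:6](Cl)[cH:11][cH:5][cH:8][cH:9]1`

`O=[C:2]1[O:7][C@@H:8]2[CH:5]=[CH:11][C@@:6]1(Cl)[C:3](C(F)F)=[CH:9]2>>O=[C:2]=[O:7].FC(F)[c:3]1[c:6](Cl)[cH:11][cH:5][cH:8][cH:9]1`

One class holds both reactions shown: taken from left to right as drawn, either one is a retro-Diels-Alder loss of carbon dioxide from the bicyclic adduct of a 2-pyrone and an alkyne.

Single change between the two: the group on C3, a tert-butyl group in the tert-butyl member, a difluoromethyl group in the difluoromethyl member. Left-hand side, each member: one bicyclic molecule, a six-membered carbon ring C3, C9, C8, C5, C11, C6 with a lactone bridge from C6 through C2 and O7 to C8. Right-hand side, each member: two molecules, carbon dioxide and a benzene ring bearing the changed group and chlorine. The bond changes are the same in both members. C6-C2 breaks and C8-O7 breaks; no new connection between atoms appears. O7-C2 rises to a double bond in the carbon dioxide. The ring on the left has its double bonds at C3-C9 and C11-C5; on the right all six ring bonds belong to the benzene ring, so C6-C3, C6-C11, C5-C8 and C8-C9 stop being plain single bonds. The changed group sits on C3 on the left, directly next to C6, one end of C6-C2, and two bonds from C8 through C9. On the right it is on C3 of the benzene ring, next to C6.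

The four reaction energies are electronic energies, computed for the gas phase; reactants and products keep the structures optimised at B3LYP-D3(BJ)/def2-SVP, at whichever level their energy is computed; which member has the lower, that is the more negative, reaction energy is said only for differences above 1.0 kcal/mol; both reaction energies are defined alike: the difference between the separate, relaxed molecules of the two sides, with the left-hand side subtracted.

At B3LYP-D3(BJ)/def2-SVP the tert-butyl member shows a reaction energy of -49.1 kcal/mol, the difluoromethyl member one of -52.8 kcal/mol: the difluoromethyl member is lower in reaction energy by 3.7 kcal/mol.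

Taken at B3LYP-D3(BJ)/def2-TZVP, the reaction energy is -54.9 kcal/mol in the tert-butyl member's case and -58.5 kcal/mol in the difluoromethyl member's: the difluoromethyl member is lower in reaction energy by 3.6 kcal/mol.

The difference, the difluoromethyl member's reaction energy less the tert-butyl member's, is itself a reaction energy: that of a formal exchange, the difluoromethyl member's reaction run forwards and the tert-butyl member's run backwards.

As the level changes, the tert-butyl member's reaction energy shifts by -5.8 kcal/mol, the difluoromethyl member's by -5.7 kcal/mol; that takes the difference from -3.7 kcal/mol to -3.6 kcal/mol: a change of 0.1 kcal/mol.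

For 329 counted pairs from 247 reactions of the class, by size, reaction energies shift by 5.4 kcal/mol in the median and differences change by 0.3 kcal/mol; eight in ten differences change by no more than 0.5 kcal/mol; 250 pairs can be ranked at B3LYP-D3(BJ)/def2-SVP, and at B3LYP-D3(BJ)/def2-TZVP the ranking is unchanged in 231, reversed in none and lost, as too close, in 19; this pair is one of the pairs counted for the class.

For a pair of the class that was not counted, take the difference as it stands at B3LYP-D3(BJ)/def2-SVP and use that value at B3LYP-D3(BJ)/def2-TZVP: eight pairs out of ten stay within 0.5 kcal/mol; in 231 of the 250 ranked pairs the lower member stays the same; one reaction energy alone shifts by 5.4 kcal/mol in the median, at least double the 0.3 kcal/mol of a difference; whether either level is right in itself, these counts do not say.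

For this pair the rule is off by 0.1 kcal/mol, a miss within the 0.5 kcal/mol that covers eight pairs in ten; the ranking is the same both times: the difluoromethyl member lies lower at B3LYP-D3(BJ)/def2-SVP and at B3LYP-D3(BJ)/def2-TZVP.

How often such an estimate holds was counted on some computed cases of the class; for further cases it may hold less often.

With the geometries unchanged, a better level, ωB97M-V/def2-TZVP, gives reaction energies of -45.1 kcal/mol for the tert-butyl member and -48.8 kcal/mol for the difluoromethyl member.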